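A forecaster looking at this step had the structures, the bonds that change, the level and the medium in view, and none of the numbers of the calculation. The step as drawn is `CS[C:4](=[S:2])[O:5][C:3](C)(C)[CH2:1]C1OCCO1>>CS[C:4]([SH:2])=[O:5].C[C:3](C)=[CH:1]C1OCCO1`. The step drawn here, read from left to right, is a Chugaev elimination.

On the left, C4 carries a methylthio group, the thiocarbonyl sulfur S2 and the oxygen O5. O5 links C4 to C3, a carbon with two methyl groups. Next to C3 stands C1, which holds H1 and the dioxolane ring. One bond forms, H1-S2, and two break, H1-C1 and C3-O5. In the drawn products C1-C3 rises to a double bond, O5-C4 rises to a double bond and C4-S2 drops to a single bond. S2, C4, O5, C3, C1 and H1 are the reacting atoms, and at the transition state they form a ring of six atoms.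

The forecaster reasoned that S2 would act as an internal base on H1. To the forecaster, sulfur was a large, polarizable acceptor that would hold the hydrogen at a long distance. The forecaster thought the carbon-hydrogen bond need not stretch very far. It expected H1 to sit roughly midway between C1 and S2. Incipient tertiary carbocation character at C3 should ease the stretching of C3-O5. The forecaster assumed the acetal substituent on C1 would nudge the barrier down a little. These two effects should set the height of the barrier. The transition state as a whole was expected to look central between reactant and products.

Where does the hydrogen stand at the saddle point? On the carbon side, the computed path opens with H1-C1 at 1.10 Å at the reactant end of the path and reaches H1-C1 at 1.20 Å at the transition state. The forecast of 1.38 Å for H1-C1 proved 0.18 Å too long. On the sulfur side, the path ends with H1-S2 at 1.37 Å at the product end of the path, and the saddle point has H1-S2 at 1.94 Å at the transition state. The forecast of 1.65 Å for H1-S2 proved 0.29 Å too short. The carbon-oxygen bond runs from C3-O5 at 1.47 Å at the reactant end of the path to C3-O5 at 2.30 Å at the transition state.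

Distances alone leave open how much bonding remains, and that question needs a measure of its own. The bond orders are of Wiberg's kind, in the IAO basis and the charges are IAO charges, at B3LYP-D3(BJ)/def2-SVP. The optimised saddle point has an H1-S2 bond order of 0.24 at the transition state, an H1-C1 bond order of 0.65 and a C3-O5 bond order of 0.16. The bond order of C3-O5 at the transition state, 0.16, is smaller than that of H1-C1, 0.65. Around the ring, the structure also shows a C1-C3 bond order of 1.24 at the transition state, an O5-C4 bond order of 1.56 and a C4-S2 bond order of 1.28. The oxygen that leaves C3 carries -0.31 e on O5 at the reactant end of the path and -0.48 e on O5 at the transition state.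

How far has each drawn change come? H1-S2 has covered 26% of the way to its product bond order, and H1-C1 has covered 29% of the way to its product bond order. At the transition state, H1-C1 and H1-S2 are about equally far along. For the carbon-oxygen bond, C3-O5 has covered 81% of the way to its product bond order at the transition state. C3-O5 is further along than H1-S2 at the transition state, and at the transition state, H1-C1 is less advanced than C3-O5. On average the three forming and breaking bonds stand at 45% of their change in bond order at the transition state. The blind forecast that the transition state would be central holds: the saddle point is central.

What remains is the energy of the step. For all of these energies, the setting, unless another is named: free energy (low modes after Grimme, 1 atm), B3LYP-D3(BJ)/def2-TZVP//B3LYP-D3(BJ)/def2-SVP, the gas phase, with a barrier measured from the reactant at its lowest located minimum. Between the two sides the calculation gives a -10.1 kcal/mol reaction energy in free energy (low modes after Grimme, 1 atm) between the separate, relaxed molecules of the two sides at B3LYP-D3(BJ)/def2-TZVP//B3LYP-D3(BJ)/def2-SVP in the gas phase. On the way to the saddle point the reactant meets a barrier that comes to 21.0 kcal/mol in free energy (low modes after Grimme, 1 atm) above the reactant at its lowest located minimum at B3LYP-D3(BJ)/def2-TZVP//B3LYP-D3(BJ)/def2-SVP in the gas phase. The blind forecast of 31.0 kcal/mol for the barrier in free energy (low modes after Grimme, 1 atm) above the reactant at its lowest located minimum at B3LYP-D3(BJ)/def2-TZVP//B3LYP-D3(BJ)/def2-SVP in the gas phase proved 10.0 kcal/mol too high. For steps of this kind the more reliable ωB97M-V/def2-TZVP puts the barrier about 8 kcal/mol higher than B3LYP-D3(BJ)/def2-TZVP does. For steps of this kind ωB97M-V/def2-TZVP puts the reaction energy about 4 kcal/mol higher than B3LYP-D3(BJ)/def2-TZVP does, which would make it about -6 kcal/mol in free energy for this step.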